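`C1CC1/[CH:9]=[CH:3]/[CH:6]=[CH2:7].C[N:1]=[O:4]>>C[N:1]1[CH2:7][CH:6]=[CH:3][C@@H:9](C2CC2)[O:4]1`

`[CH2:7]=[CH:6][CH:3]=[CH2:9].C[N:1]=[O:4]>>C[N:1]1[CH2:7][CH:6]=[CH:3][CH2:9][O:4]1`

The pair shown is made of two reactions of a single class: from left to right as drawn, a hetero-Diels-Alder reaction of a diene with a heterodienophile each time.

One group separates the two drawings: the cyclopropyl member carries a cyclopropyl ring on C9, where the hydrogen member carries a hydrogen. The left-hand side of each reaction holds two molecules. One is the diene, a chain of four carbons running C9, C3, C6, C7, with double bonds between C9 and C3 and between C6 and C7. The other is the heterodienophile, with a methyl group on N1 and a double bond between N1 and O4. The right-hand side of each reaction holds one molecule, a ring of six atoms running N1, C7, C6, C3, C9, O4. Two bonds are new there: C7-N1 forms and C9-O4 forms. C3-C9 drops to a single bond, C7-C6 drops to a single bond and N1-O4 drops to a single bond, while C6-C3 rises to a double bond. In the cyclopropyl member the group sits directly on an atom whose bonds change: on the left-hand side on the diene's end carbon C9, on the right-hand side on the ring carbon C9 bonded to O4. In the hydrogen member that carbon is a methylene end on the left-hand side and a ring methylene on the right-hand side.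

Both reaction energies are defined alike: the difference between the separate, relaxed molecules of the two sides, with the left-hand side subtracted; reaction energies are ranked with their signs, the more negative being the lower, and not ranked at 1.0 kcal/mol or less apart; what is compared throughout is the electronic reaction energy at B3LYP-D3(BJ)/def2-SVP; the four numbers rest on the structures optimised in the gas phase.

The cyclopropyl member's reaction energy in the gas phase amounts to -35.0 kcal/mol, the hydrogen member's to -36.1 kcal/mol: a difference of 1.1 kcal/mol, and the hydrogen member lies lower.

In a conductor-like polarizable continuum model of toluene the cyclopropyl member shows a reaction energy of -33.9 kcal/mol, the hydrogen member one of -35.3 kcal/mol: a difference of 1.4 kcal/mol, and the hydrogen member lies lower.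

On paper, the hydrogen member's reaction forwards and the cyclopropyl member's backwards add up to an exchange, whose energy is the hydrogen member's reaction energy less the cyclopropyl member's.

From the gas phase to the conductor-like model of toluene, +1.1 kcal/mol is the shift of the cyclopropyl member's reaction energy and +0.8 kcal/mol that of the hydrogen member's: the difference goes from -1.1 kcal/mol to -1.4 kcal/mol, a change of 0.3 kcal/mol.

In this class, where 479 pairs of 470 reactions are counted, the median sizes are 1.1 kcal/mol for the shift of a reaction energy and 0.3 kcal/mol for the change of a difference; in eight pairs out of ten the change stays at 0.7 kcal/mol or less; a lower member can be named in the gas phase in 337 pairs: in the conductor-like model of toluene the same member is lower in 324, the other in none, and the call is too close in 13; this pair is part of that count.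

On a further pair from this class, the difference in the conductor-like model of toluene can be put equal to the one in the gas phase, a rule that is off by 0.7 kcal/mol or less eight times out of ten; of the 337 ranked pairs the ranking survives in 324; the 0.3 kcal/mol of a difference compares with 1.1 kcal/mol for a reaction energy on its own: at least double; the counts compare one setting with the other and give no verdict on the continuum model.

For this pair the rule is off by 0.3 kcal/mol, a miss within the 0.7 kcal/mol that covers eight pairs in ten; the ranking is the same both times: the hydrogen member lies lower in the gas phase and in the conductor-like model of toluene.

How often such an estimate holds was counted on some computed cases of the class; for further cases it may hold less often.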